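Which bonds have to be made and broken in `c1ccc([N+:9](=[CH2:7])[O-:2])cc1.COC[C:8]#[CH:5]>>COC[C:8]1=[CH:5][CH2:7][N:9](c2ccccc2)[O:2]1`? Two bonds form, C7-C5 and O2-C8. C7-N9 drops to a single bond, and C5-C8 drops to a double bond. Now look at the partners. N9 carries the phenyl group, O2 and the methylene carbon C7. In the alkyne, C8 carries the methoxymethyl group and C5 is the terminal carbon. What does that leave you with? Walk round the product, `COC[C:8]1=[CH:5][CH2:7][N:9](c2ccccc2)[O:2]1`: C8, C5, C7, N9 and O2 close a ring of five atoms. As drawn, from left to right, this step is a 1,3-dipolar cycloaddition of a nitrone to an alkyne.

Now to the calculation. The saddle point of this step and the minima on both sides were optimised at B3LYP-D3(BJ)/def2-SVP, and every other level you meet today is a single point on those structures. Two questions are open. How high is the barrier at each level? And how far apart do the numbers lie? Energies are given in electronic energy at B3LYP-D3(BJ)/def2-SVP in the gas phase and a barrier is counted from the separated molecules, unless something else is named. Your starting number is a barrier of 2.8 kcal/mol in electronic energy above the separated molecules at B3LYP-D3(BJ)/def2-SVP in the gas phase. What happens with the next basis set? A single point there brings a barrier of 6.9 kcal/mol in electronic energy above the separated molecules at B3LYP-D3(BJ)/def2-TZVP//B3LYP-D3(BJ)/def2-SVP in the gas phase. Keep that basis set, take another functional, and you read a barrier of 8.9 kcal/mol in electronic energy above the separated molecules at M06-2X/def2-TZVP//B3LYP-D3(BJ)/def2-SVP in the gas phase. The third functional comes on the first basis set, with a barrier of 5.8 kcal/mol in electronic energy above the separated molecules at ωB97X-D/def2-SVP//B3LYP-D3(BJ)/def2-SVP in the gas phase.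

And the step as a whole? Take the levels in the same order. You begin with a reaction energy of -56.6 kcal/mol in electronic energy between the separate, relaxed molecules of the two sides at B3LYP-D3(BJ)/def2-SVP in the gas phase. Next stands a reaction energy of -47.8 kcal/mol in electronic energy between the separate, relaxed molecules of the two sides at B3LYP-D3(BJ)/def2-TZVP//B3LYP-D3(BJ)/def2-SVP in the gas phase. Then you have a reaction energy of -53.2 kcal/mol in electronic energy between the separate, relaxed molecules of the two sides at M06-2X/def2-TZVP//B3LYP-D3(BJ)/def2-SVP in the gas phase. The list closes with a reaction energy of -61.9 kcal/mol in electronic energy between the separate, relaxed molecules of the two sides at ωB97X-D/def2-SVP//B3LYP-D3(BJ)/def2-SVP in the gas phase.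

Now go back to the barriers and set each one against the level of the optimisation. How large is each shift? Take the basis set first. With B3LYP-D3(BJ)/def2-SVP as the reference, B3LYP-D3(BJ)/def2-TZVP//B3LYP-D3(BJ)/def2-SVP gives a barrier, counted from the separated molecules, that is 4.1 kcal/mol higher, in electronic energy in the gas phase. Move on to the second functional. With B3LYP-D3(BJ)/def2-SVP as the reference, M06-2X/def2-TZVP//B3LYP-D3(BJ)/def2-SVP gives a barrier, counted from the separated molecules, that is 6.1 kcal/mol higher, in electronic energy in the gas phase. That leaves one level. With B3LYP-D3(BJ)/def2-SVP as the reference, ωB97X-D/def2-SVP//B3LYP-D3(BJ)/def2-SVP gives a barrier, counted from the separated molecules, that is 3.0 kcal/mol higher, in electronic energy in the gas phase.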